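Begin at the reactant end of the path, before any bond has started to change: two separate molecules, each a ketene, each with a central carbon that holds one double bond to oxygen and a second double bond to carbon. The step as drawn is `O=[C:5]=[CH2:3].FC(F)(F)C=[C:2]=[O:1]>>O=[C:5]1[CH2:3]/[C:2](=C\C(F)(F)F)[O:1]1`. The step drawn here, read from left to right, is a [2+2] cycloaddition of two ketenes to a 4-alkylidene beta-lactone (the diketene type).

Take the partners one at a time. One is `O=[C:5]=[CH2:3]`, the parent ketene. Its central carbon is C5, and its methylene end is C3, which carries two hydrogens and nothing else. The oxygen on C5 has no label, and none of the listed bonds touches it. The other partner is `FC(F)(F)C=[C:2]=[O:1]`. Here the central carbon is C2 and its oxygen is O1. The other end of this ketene is an unlabelled carbon with one hydrogen and a trifluoromethyl group.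

Two new bonds tie the molecules to each other. C3-C2 forms, joining the methylene carbon of the parent ketene to the central carbon of its partner. C5-O1 forms, joining the central carbon of the parent ketene to the oxygen of its partner. Two of the double bonds give way to make this possible: C3-C5 drops to a single bond, and C2-O1 drops to a single bond. Each of those pairs of atoms stays linked in the product.

The product is `O=[C:5]1[CH2:3]/[C:2](=C\C(F)(F)F)[O:1]1`. It holds a four-membered ring of three carbons and one oxygen. Going round it, C5 is bonded to C3, C3 to C2, C2 to O1, and O1 back to C5. The unlabelled oxygen on C5 is now a carbonyl oxygen outside the ring. C3 is a ring methylene group that still has its two hydrogens. C2 holds a double bond outside the ring to the unlabelled carbon, and that double bond is drawn on both sides of the reaction. The trifluoromethyl group stands on this unlabelled carbon, next to C2, and the four atoms C2, C3, C5 and O1 carry no substituent other than hydrogen on C3, the carbonyl oxygen on C5 and that unlabelled carbon on C2.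

Energies are electronic, at B3LYP-D3(BJ)/def2-SVP in the gas phase, counted from the complex of the two partners; how far a bond has come means the share made of its change in Wiberg bond order between the path's two ends. 18.8 kcal/mol is the barrier, -24.0 kcal/mol the reaction energy. The saddle point in numbers: C3-C2 1.67 Å (bond order 0.71) and C5-O1 2.38 Å (bond order 0.13). At the saddle point the two forming bonds have come 42% of their way on the mean; its class, 251 steps computed alike, has a median of 33%, with eight of ten from 26% to 44%: this step lies inside that span. These steps split at their median reaction energy, -30.8 kcal/mol: the more downhill half has its saddle points at a median of 28%, the other half at 39%: in this class the bonds have come less far at the saddle points of the more downhill steps; this step is of the less downhill half. Beside two other classes computed alike, from the most downhill on, each with its median reaction energy and the median of how far the bonds have come at its saddle points: a 1,3-dipolar cycloaddition of a nitrile imine to an alkyne, 149 steps: -107.9 kcal/mol, 15%; this step's class, 251 steps: -30.8 kcal/mol, 33%; a loss of carbon dioxide from a 1,3,4-oxathiazol-2-one to a nitrile sulfide, 44 steps: +8.6 kcal/mol, 62%. Of every 100 steps of this step's class 97 have the bond in C3-C2's place further along at the saddle point, 0 the one in C5-O1's place, and in 3 the two are level or no call can be made; in this step C3-C2 is the further along. A next step of this step's class has 11 points to allow for around the class's median: eight of ten or more of its steps keep within that; less far the more downhill that next step is.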